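`CO/[CH:1]=[CH:4]/[CH:3]=[CH2:8].C[C:6](C(=O)C(F)(F)F)=[CH2:5]`

How much does the barrier of this step depend on the level of theory?

Start with the ring of atoms in which the bonds change: at the saddle point the reacting atoms C1, C4, C3, C8, C6 and C5 form a ring of six, in this reaction: `CO/[CH:1]=[CH:4]/[CH:3]=[CH2:8].C[C:6](C(=O)C(F)(F)F)=[CH2:5]>>CO[C@H:1]1[CH:4]=[CH:3][CH2:8][C@:6](C)(C(=O)C(F)(F)F)[CH2:5]1`.

As drawn, from left to right, this step is a Diels-Alder reaction.

Let us read the drawing slowly. In the left-hand molecule, C4-C1 and C8-C3 are double bonds, C3-C4 is a single bond between them, and a methoxy group sits on C1. In the other molecule, C6-C5 is the double bond; C6 bears a methyl group and the trifluoroacetyl group, and C5 is a methylene end. Two bonds form, C8-C6 and C1-C5. C3-C4 rises to a double bond, and C8-C3, C4-C1 and C6-C5 each drop to a single bond. This saddle point is exo, with the trifluoroacetyl group as the reference group.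

The saddle point and the minima on both sides were optimised at B3LYP-D3(BJ)/def2-SVP. Every other level is a single point on those structures. Three questions are open. What does going to another level do to the barrier? How high is the barrier at each level? And what reaction energy does each level give?

Energies are given in electronic energy at B3LYP-D3(BJ)/def2-SVP in the gas phase and a barrier is counted from the separated molecules, unless something else is named.

Take the three other levels in turn, the shifts coming ahead of the barriers. Going from B3LYP-D3(BJ)/def2-SVP to B3LYP/6-31G(d)//B3LYP-D3(BJ)/def2-SVP, in electronic energy in the gas phase, raises the barrier, counted from the separated molecules, by 10.3 kcal/mol. Next, going from B3LYP-D3(BJ)/def2-SVP to M06-2X/def2-TZVP//B3LYP-D3(BJ)/def2-SVP, in electronic energy in the gas phase, raises the barrier, counted from the separated molecules, by 6.8 kcal/mol. And for the remaining level, going from B3LYP-D3(BJ)/def2-SVP to ωB97X-D/6-311+G(d,p)//B3LYP-D3(BJ)/def2-SVP, in electronic energy in the gas phase, raises the barrier, counted from the separated molecules, by 6.1 kcal/mol.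

Now for the barriers themselves, in the same order of levels. One set of structures, the saddle point and the minima on both sides as optimised at B3LYP-D3(BJ)/def2-SVP, gives a barrier in electronic energy above the separated molecules in the gas phase of 11.4 kcal/mol at B3LYP-D3(BJ)/def2-SVP, 21.7 kcal/mol at B3LYP/6-31G(d), 18.2 kcal/mol at M06-2X/def2-TZVP and 17.5 kcal/mol at ωB97X-D/6-311+G(d,p).

That leaves the reaction energies, which compare the two sides of the drawing. The level of the optimisation gives a -36.0 kcal/mol reaction energy in electronic energy between the separate, relaxed molecules of the two sides at B3LYP-D3(BJ)/def2-SVP in the gas phase. The single points, taken in the same order as before, give a -25.8 kcal/mol reaction energy in electronic energy between the separate, relaxed molecules of the two sides at B3LYP/6-31G(d)//B3LYP-D3(BJ)/def2-SVP in the gas phase, then a -34.9 kcal/mol reaction energy in electronic energy between the separate, relaxed molecules of the two sides at M06-2X/def2-TZVP//B3LYP-D3(BJ)/def2-SVP in the gas phase. The remaining single point comes out with a -38.9 kcal/mol reaction energy in electronic energy between the separate, relaxed molecules of the two sides at ωB97X-D/6-311+G(d,p)//B3LYP-D3(BJ)/def2-SVP in the gas phase.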